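In `COC(=O)[C@H]1[C@H](C(C)=O)[C@H:2]2[CH:7]=[N:4][C@@H:6]1[N:8]=[N:5]2>>COC(=O)[C@H]1[C@H](C(C)=O)[CH:2]=[CH:7][N:4]=[CH:6]1.[N:5]#[N:8]`, the acetyl group sits on the ring carbon next to C2, and the ester group sits on the ring carbon next to C6. C2 carries N5, C6 carries N8, and N5 and N8 share a double bond. C7 and N4 share the other double bond of the bicycle, and they link C2 to C6 by the second bridge. As drawn, from left to right, this step is a retro-Diels-Alder loss of dinitrogen from the bicyclic adduct of an azine and an alkene.

What has to happen? C2-N5 and N8-C6 break, N5-N8 rises to a triple bond, and N5 and N8 leave as dinitrogen. In the six-membered ring that stays, C2-C7 rises to a double bond, C6-N4 rises to a double bond and N4-C7 drops to a single bond.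

What can be argued before any calculation? The forecaster reasoned that the two breaking bonds were single bonds from carbon to nitrogen. It reasoned that the nitrogen pair should already carry part of its triple bond in the bridge. The forecaster expected the imine bridge to help the emerging pi system of the new ring. The forecaster thought the ester and acetyl groups would mostly be spectators. For the overall energy, the forecaster expected the freed dinitrogen and the new double bonds to outweigh the two lost carbon-nitrogen single bonds. It reasoned that the loss of those bonds would hold the gain back.

A height means nothing until its terms are fixed: the level is ωB97M-V/def2-TZVP//B3LYP-D3(BJ)/def2-SVP in the gas phase, the energies are given in electronic energy and a barrier is counted from the reactant at its lowest located minimum, unless something else is named. How high is the saddle point, then? The calculation finds a 10.9 kcal/mol barrier at ωB97M-V/def2-TZVP//B3LYP-D3(BJ)/def2-SVP in the gas phase, in electronic energy, above the reactant at its lowest located minimum. The blind forecast of 23.0 kcal/mol for the barrier in electronic energy above the reactant at its lowest located minimum at ωB97M-V/def2-TZVP//B3LYP-D3(BJ)/def2-SVP in the gas phase came out 12.1 kcal/mol too high.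

Is bare electronic energy the right quantity to quote? Vibration has a claim on it, and the first correction brings an 8.9 kcal/mol barrier at ωB97M-V/def2-TZVP//B3LYP-D3(BJ)/def2-SVP in the gas phase, in electronic energy with zero-point energy, above the reactant at its lowest located minimum. Enthalpy gives a 9.2 kcal/mol barrier at ωB97M-V/def2-TZVP//B3LYP-D3(BJ)/def2-SVP in the gas phase, in enthalpy, above the reactant at its lowest located minimum.

The next quantity is the gap between the saddle point and the reactant with thermal motion included, and it is the one that enters a rate constant. The harmonic treatment gives an 8.7 kcal/mol barrier at ωB97M-V/def2-TZVP//B3LYP-D3(BJ)/def2-SVP in the gas phase, in free energy (harmonic, 1 atm), above the reactant at its lowest located minimum. Does the answer hang on the standard state? Changing it gives an 8.7 kcal/mol barrier at ωB97M-V/def2-TZVP//B3LYP-D3(BJ)/def2-SVP in the gas phase, in free energy (harmonic, 1 M), above the reactant at its lowest located minimum. And the low modes? Their separate treatment gives an 8.7 kcal/mol barrier at ωB97M-V/def2-TZVP//B3LYP-D3(BJ)/def2-SVP in the gas phase, in free energy (low modes after Grimme, 1 atm), above the reactant at its lowest located minimum. Both choices at once give an 8.7 kcal/mol barrier at ωB97M-V/def2-TZVP//B3LYP-D3(BJ)/def2-SVP in the gas phase, in free energy (low modes after Grimme, 1 M), above the reactant at its lowest located minimum.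

From where is the count taken? So far the zero has been the reactant at its lowest located minimum. The minimum at the reactant end of the path is a zero of its own, and from there the calculation has a 10.9 kcal/mol barrier at ωB97M-V/def2-TZVP//B3LYP-D3(BJ)/def2-SVP in the gas phase, in electronic energy, above the minimum at the reactant end of the path.

Where does the step lead? The path has a reaction energy of -35.3 kcal/mol at ωB97M-V/def2-TZVP//B3LYP-D3(BJ)/def2-SVP in the gas phase, in electronic energy, between the minima at the two ends of the path. The path also has a reaction energy of -33.8 kcal/mol at B3LYP-D3(BJ)/def2-SVP in the gas phase, in electronic energy, between the minima at the two ends of the path. The molecules show a reaction energy of -34.3 kcal/mol at ωB97M-V/def2-TZVP//B3LYP-D3(BJ)/def2-SVP in the gas phase, in electronic energy, between the separate, relaxed molecules of the two sides. The blind forecast of -46.0 kcal/mol for the reaction energy in electronic energy between the separate, relaxed molecules of the two sides at ωB97M-V/def2-TZVP//B3LYP-D3(BJ)/def2-SVP in the gas phase came out 11.7 kcal/mol too low.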